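`CC(=O)[C:6]#[N+:5][O-:3].O=C/[CH:2]=[CH:7]/C(F)(F)F`

Student: In this cycloaddition two new bonds close a ring; how do I follow what happens between the two molecules and the product?

Start with the ring of atoms in which the bonds change. It has five members: C6, N5 and O3 come from `CC(=O)[C:6]#[N+:5][O-:3]`, and C2 and C7 come from `O=C/[CH:2]=[CH:7]/C(F)(F)F`. In the nitrile oxide, C6 carries the acetyl group and is drawn with a triple bond to N5, which bears the positive formal charge; O3 bears the negative one. In the alkene, C2 carries the aldehyde group and C7 the trifluoromethyl group. The product is `CC(=O)[C:6]1=[N:5][O:3][C@H:2](C=O)[C@H:7]1C(F)(F)F`.

Now read off the bonds. C6-C7 forms and O3-C2 forms, and these two close the ring. C6-N5 drops to a double bond. C7-C2 drops to a single bond. N5-O3 is drawn single on both sides, and I leave it at that.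

The drawing leaves several things open. How high is the barrier? Where on the path does the transition state lie? Do the two new bonds change together or one after the other? And how long are they at the product end?

Two conventions come before any number. On the energies: unless something else is named, an energy here is an electronic energy at B3LYP-D3(BJ)/def2-SVP in the gas phase, and a barrier is counted from the complex of the two partners. On the bonds: bond orders are Wiberg bond orders in the IAO basis.

Then walk along the path from the reactant end, and at every stop look at the two gaps that have to close, the one between the two carbon atoms and the one between oxygen and carbon. On the climb, at 27% of the stretch of the path in which the bonds change the electronic energy at B3LYP-D3(BJ)/def2-SVP in the gas phase is 11.1 kcal/mol above the complex of the two partners, with C6-C7 at 2.27 Å (bond order 0.21), O3-C2 at 2.43 Å (0.13).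

The next thing to look for is the top. In the calculation, the transition state lies at 37% of the stretch of the path in which the bonds change. The height of that top is a barrier in electronic energy above the complex of the two partners at B3LYP-D3(BJ)/def2-SVP in the gas phase that comes to 11.9 kcal/mol. A single-point energy on the same geometries yields a barrier in electronic energy above the complex of the two partners at ωB97M-V/def2-TZVP//B3LYP-D3(BJ)/def2-SVP in the gas phase that comes to 15.6 kcal/mol.

Now the question of sequence. A handy mark for each new bond is the place where it has gone through the middle of its own change. For the carbon-carbon bond, C6-C7 reaches half of its change at 46% of the stretch of the path in which the bonds change. For the oxygen-carbon bond, O3-C2 reaches half of its change at 62% of that stretch. As for the order of the two, along the path C6-C7 changes before O3-C2.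

You may also ask whether the path pauses anywhere on the way, with some resting place between the two closures. The computed profile settles it: the path has a single stage.

Finally go to the product end and look once again at the same two distances, now inside the five-membered ring of the product, and at the energy there: at 98% of the stretch of the path in which the bonds change the electronic energy at B3LYP-D3(BJ)/def2-SVP in the gas phase is 23.6 kcal/mol below the complex of the two partners, with C6-C7 at 1.56 Å (bond order 0.95), O3-C2 at 1.60 Å (0.83).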